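A ring oxygen and two carbonyl groups sit at the reacting atoms in the reaction as drawn: `C[C:9]1=[C:2](C2CC2)[O:10][C:7](=[O:3])[C:4]1=[O:8]>>C[C:9]([C:2](C1CC1)=[O:10])=[C:4]=[O:8].[C-:7]#[O+:3]`. As drawn, from left to right, this step is a loss of carbon monoxide from a furan-2,3-dione to an alpha-oxoketene.

What is the reactant? It is a five-membered ring of C9, C2, O10, C7 and C4, with a double bond between C9 and C2. C7 stands between O10 and C4 and carries the carbonyl oxygen O3. C4 carries the carbonyl oxygen O8 and is bonded to C9. C9 bears a methyl group, and C2 bears a cyclopropyl group.

Which bonds are lost? O10-C7 breaks, and C7-C4 breaks. C7-O3 rises to a triple bond, and C7 and O3 leave the ring as carbon monoxide, drawn with a formal minus charge on C7 and a formal plus charge on O3.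

What becomes of the open chain? O10-C2 rises to a double bond, which makes C2 a ketone carbon bearing the cyclopropyl group. C9-C2 drops to a single bond. C4-C9 rises to a double bond, and C4 is the ketene carbon between C9 and O8.

The barriers told here are electronic energies, all at B3LYP-D3(BJ)/def2-SVP; a solvent model enters by single points alone, on the geometries optimised in the gas phase; as its zero a barrier has the reactant at its lowest located minimum. This step has a barrier of 31.6 kcal/mol in the gas phase and one of 35.3 kcal/mol in a conductor-like polarizable continuum model of acetonitrile; the shift with the change of medium is +3.7 kcal/mol. Among the steps counted for the class, 368 in all, eight of ten shifts lie from +1.8 kcal/mol to +3.7 kcal/mol, around a median of +3.1 kcal/mol; this step belongs to those counted and lies at the upper edge of that span. Should a further step of the class come up, the barrier in the conductor-like model of acetonitrile is estimated as the one in the gas phase plus 3.1 kcal/mol, plus or minus 1.3 kcal/mol, the farthest that the span runs from its median; the margin speaks of the shift alone and leaves open whether the continuum model is right. Taking this step as the case, 31.6 kcal/mol plus 3.1 kcal/mol is 34.7 kcal/mol; the barrier computed in the conductor-like model of acetonitrile is 35.3 kcal/mol, a distance of 0.6 kcal/mol, inside the margin; without the 3.1 kcal/mol of the rule the gap is 3.7 kcal/mol.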